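What did the forecaster have in hand, and what was kept from it? It had the two drawn structures, the list of changing bonds and the question asked; of the calculation it had seen nothing. The reactant is `O[c:6]1[nH][cH:4][cH:8][cH:3]1`, a five-membered ring in which the nitrogen sits between C6, the carbon that bears the hydroxyl group, and C4. The product is `O[C@:6]12N[C@H:4]1[CH:8]=[CH:3]2`. Here C6-C4 forms, so the nitrogen, C6 and C4 now make up a three-membered ring, while C6, C3, C8 and C4 make up a four-membered one. In the drawing the one double bond left in the product stands between C3 and C8.

From these drawings the forecaster reasoned toward a costly step. It reasoned that the stabilisation of the cyclic conjugated reactant would be given up entirely. It expected the two small fused rings of the product to add further to the cost. The forecaster argued that a thermal closure of four electrons would favour one sense of rotation, while the ring would force the other. The hydroxyl group on C6 was thought to help only slightly. The forecaster assumed that the product would lie high above the reactant, and it reasoned that C6 and C4 would have to bend out of the ring before they could join. It concluded that the transition state should come late and look like the product. The new bond was expected to be well contracted there, yet still longer than an ordinary single bond.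

What has to be known before any of this can be weighed? To begin with, whether there is one event or several: along the path the bonds change in one stage. The saddle point itself carries a single imaginary frequency of 529i cm-1, and its reacting atoms C4 and C6 close a ring of three atoms with the bridging nitrogen.

How close have the two carbons come? The optimised saddle point has C6-C4 at 1.85 Å at the transition state. On that distance, the forecast of 1.95 Å for C6-C4 was 0.10 Å too long, which counts as a hit. For scale, the finished bicycle shows C6-C4 at 1.48 Å at the product end of the path.

A distance alone does not say how much bonding there is, and for that a definition is needed: by bond order is meant the Wiberg bond order in the IAO basis, by charge the IAO charge, at B3LYP-D3(BJ)/def2-SVP. With that settled, the calculation finds a bond order of 0.45 for C6-C4 at the transition state, and C6-C4 has covered 42% of the way to its product bond order. What of the carbon frame around it? Its bonds show a bond order of 0.98 for C6-C3, a bond order of 1.59 for C3-C8 and a bond order of 1.24 for C4-C8. As to where on the path this saddle point lies, the blind forecast that the transition state would be late does not hold: the transition state is central.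

Does charge move between the two carbons that join? The reactant has C6 with a charge of 0.26 e at the reactant end of the path and C4 with a charge of -0.12 e. The saddle point has C6 with a charge of 0.44 e at the transition state and C4 with a charge of -0.22 e.

That leaves the energies, and they need a convention: unless something else is named, an energy here is an electronic energy at ωB97M-V/def2-TZVP on geometries from B3LYP-D3(BJ)/def2-SVP in the gas phase, and a barrier is counted from the minimum at the reactant end of the path. How high does the product stand? The computed answer is a reaction energy of 74.5 kcal/mol in electronic energy between the minima at the two ends of the path at ωB97M-V/def2-TZVP//B3LYP-D3(BJ)/def2-SVP in the gas phase. And how high is the climb, and does it hang on the functional chosen? Two other levels give a 99.9 kcal/mol barrier in electronic energy above the minimum at the reactant end of the path at B3LYP-D3(BJ)/def2-SVP in the gas phase and a 97.7 kcal/mol barrier in electronic energy above the minimum at the reactant end of the path at M06-2X/def2-TZVP//B3LYP-D3(BJ)/def2-SVP in the gas phase. The reference level yields a 96.6 kcal/mol barrier in electronic energy above the minimum at the reactant end of the path at ωB97M-V/def2-TZVP//B3LYP-D3(BJ)/def2-SVP in the gas phase. The blind forecast of 78.0 kcal/mol for the barrier in electronic energy above the minimum at the reactant end of the path at ωB97M-V/def2-TZVP//B3LYP-D3(BJ)/def2-SVP in the gas phase was 18.6 kcal/mol too low.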